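`C[C:6]1=[C:1](C(F)(F)F)[CH2:5][C:4](=O)[O:9][CH2:7]1>>C[C:6]([C:1](C(F)(F)F)=[CH2:5])=[CH2:7].O=[C:4]=[O:9]`

`CC(=O)O[C:1]1=[C:6](C)[CH2:7][O:9][C:4](=O)[CH2:5]1>>CC(=O)O[C:1]([C:6](C)=[CH2:7])=[CH2:5].O=[C:4]=[O:9]`

One class holds both reactions shown: taken from left to right as drawn, either one is a retro-hetero-Diels-Alder loss of carbon dioxide from a 3,6-dihydro-2-pyranone to a diene.

One group on C1 is the single change between the two structures: a trifluoromethyl group in the trifluoromethyl member, an acetoxy group, bound through its oxygen, in the acetoxy member. On the left-hand side of each reaction stands one molecule, a six-membered ring with one ring oxygen and a carbonyl group. On the right-hand side stand two molecules, an open-chain diene and carbon dioxide. The carbon dioxide is made up of C4, O9 and the carbonyl oxygen on C4; the diene holds C7, C6, C1 and C5, with C7 and C5 as its two methylene ends. In both members, two bonds break: C5-C4 and C7-O9. The right-hand side has new double bonds that the left-hand side lacks: C5-C1 rises to a double bond, C6-C7 rises to a double bond, and O9-C4 rises to a double bond. C1-C6 drops to a single bond. The changed group sits on C1 on both sides, directly on an atom whose bonds change. On the left-hand side C1 is a ring carbon beside C5 and C6; on the right-hand side it is an inner diene carbon, beside the methylene end C5 and beside C6.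

Right-hand side less left-hand side, taken between the separate, relaxed molecules of the two sides: that is either member's reaction energy; structures are not part of the comparison: reactants and products are the gas-phase ones in both media; the level B3LYP-D3(BJ)/def2-SVP and electronic energy are common to the four reaction energies; which member has the lower, that is the more negative, reaction energy is said only for differences above 1.0 kcal/mol.

The reaction energies in the gas phase are 3.1 kcal/mol (the trifluoromethyl member) and 4.3 kcal/mol (the acetoxy member); the trifluoromethyl member's reaction energy is the lower of the two, by 1.2 kcal/mol.

For the reaction energy in a conductor-like polarizable continuum model of acetonitrile the calculation returns 7.0 kcal/mol for the trifluoromethyl member and 6.7 kcal/mol for the acetoxy member: too close to call, the difference being 0.3 kcal/mol.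

The difference, the acetoxy member's reaction energy less the trifluoromethyl member's, is what a formal exchange would cost or give: the acetoxy member's reaction forwards together with the trifluoromethyl member's backwards.

Between the gas phase and the conductor-like model of acetonitrile the shifts in reaction energy are +3.9 kcal/mol for the trifluoromethyl member, +2.4 kcal/mol for the acetoxy member; the difference was +1.2 kcal/mol and becomes -0.3 kcal/mol: a change of 1.5 kcal/mol.

From 247 reactions of this class 300 pairs were formed and counted: the median shift of a reaction energy is 3.2 kcal/mol in size, the median change of a difference 0.5 kcal/mol; eight in ten differences change by 1.0 kcal/mol or less; for the 215 pairs that can be ranked in the gas phase, the ranking in the conductor-like model of acetonitrile is the same in 198, reversed in 1 and too close to call in 16; that count includes this pair.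

If a further pair from the class is to be judged, estimate the difference in the conductor-like model of acetonitrile by the one in the gas phase; eight times out of ten the two lie within 1.0 kcal/mol; of the 215 ranked pairs the ranking survives in 198; single reaction energies are shifted at least twice as much, 3.2 kcal/mol against 0.5 kcal/mol in the median; what is measured is the change of medium, not the error of the continuum model.

Held against that rule, this pair's difference changes by 1.5 kcal/mol, outside the rule's 1.0 kcal/mol; in the gas phase the lower reaction energy belongs to the trifluoromethyl member; in the conductor-like model of acetonitrile the call is too close.

How often such an estimate holds was counted on some computed cases of the class; for further cases it may hold less often.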